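`CO[C:8]1=[N:6][C@H:9](c2ccc(F)cc2)[CH2:7]1>>CO[C:8](/[N:6]=[CH:9]/c1ccc(F)cc1)=[CH2:7]`

`CO[C:8]1=[N:6][C@H:9](C2OCCO2)[CH2:7]1>>CO[C:8](/[N:6]=[CH:9]/C1OCCO1)=[CH2:7]`

The two reactions drawn here belong to one class: read from left to right, each is a four-electron ring opening of a 1-azetine.

The 4-fluorophenyl member and the 1,3-dioxolan-2-yl member share one core: a four-membered ring of one nitrogen and three carbons. Around that ring run N6, C9, C7 and C8. C8 carries a methoxy group and is joined to N6 by the ring's double bond, C7 is a methylene, and C9 is a stereocentre carrying one hydrogen and one further group. In both members the bond that breaks is C7-C9, which opens the ring, and no bond forms between atoms that were not already joined. As drawn, C7-C8 rises to a double bond, N6-C9 rises to a double bond, and C8-N6 drops to a single bond. The one group that is changed sits directly on C9, an atom that loses its bond to C7. In the 4-fluorophenyl member this group is a benzene ring with fluorine opposite the point of attachment. In the 1,3-dioxolan-2-yl member it is a five-membered ring of two oxygens and three carbons, attached through the carbon between the oxygens. Each product is an open-chain azadiene whose heavy-atom backbone runs C7, C8, N6, C9, with the methoxy group on C8 and the changed group on C9.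

The kind of energy and the medium stay the same throughout: electronic energy, in the gas phase; either member's barrier starts from the reactant at its lowest located minimum; no structure is optimised anew for either level: the geometries are those of B3LYP-D3(BJ)/def2-SVP; at 1.0 kcal/mol or less a gap counts as too close to call.

The 4-fluorophenyl member's barrier stands at 28.2 kcal/mol and the 1,3-dioxolan-2-yl member's at 37.3 kcal/mol at B3LYP/def2-SVP; the gap is 9.1 kcal/mol, and the lower barrier is the 4-fluorophenyl member's.

At B3LYP-D3(BJ)/def2-SVP the barrier is 28.2 kcal/mol for the 4-fluorophenyl member and 38.1 kcal/mol for the 1,3-dioxolan-2-yl member; the 4-fluorophenyl member's is the lower by 9.9 kcal/mol.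

The barriers move by 0.0 kcal/mol for the 4-fluorophenyl member and by +0.8 kcal/mol for the 1,3-dioxolan-2-yl member between B3LYP/def2-SVP and B3LYP-D3(BJ)/def2-SVP; with its sign, as the 1,3-dioxolan-2-yl member's barrier less the 4-fluorophenyl member's, the gap reads +9.1 kcal/mol and then +9.9 kcal/mol: a move of 0.8 kcal/mol.

With 399 pairs of 336 reactions of this class counted, a single barrier moves by a median of 0.3 kcal/mol, the gap of a pair by a median of 0.2 kcal/mol, signs left aside; eight of ten gaps keep within 0.8 kcal/mol; counted over the 266 pairs whose gap is called at B3LYP/def2-SVP: the same order at B3LYP-D3(BJ)/def2-SVP in 254, the other order in none, too close to call in 12; this pair is among those counted.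

Turning to a further pair of the class, the gap at B3LYP/def2-SVP stands for the gap at B3LYP-D3(BJ)/def2-SVP, give or take 0.8 kcal/mol in eight cases of ten; against a gap's 0.2 kcal/mol, a barrier's own median move is 0.3 kcal/mol: more, but not twice as much; these numbers leave aside how near either level comes to the truth.

This pair's gap moves by 0.8 kcal/mol, within the 0.8 kcal/mol that eight of ten keep; the order of the two holds, with the 4-fluorophenyl member the lower at B3LYP/def2-SVP as at B3LYP-D3(BJ)/def2-SVP.

How often such an estimate holds was counted on some computed cases of the class; for further cases it may hold less often.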